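All that a forecaster could see here were the structures and the bonds that change; no energy, no length and no charge from the calculation were in view. The reaction as drawn is `C[N:1](C)Cc1cc(F)cc(F)c1.[CH3:5][Br:4]>>C[N+:1](C)(Cc1cc(F)cc(F)c1)[CH3:5].[Br-:4]`. The step drawn here, read from left to right, is a Menshutkin reaction (an amine with an alkyl halide). Partner A is `C[N:1](C)Cc1cc(F)cc(F)c1`, which bears N1, and partner B is `[CH3:5][Br:4]`, which bears Br4 and C5. On partner A, N1 carries two methyl groups and a benzyl group, and the ring of that benzyl group has two fluorines, each meta to the ring carbon that bears the methylene. On partner B, C5 carries three hydrogens and Br4. N1-C5 forms and C5-Br4 breaks, which leaves a formally positive nitrogen and a bromide ion.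

The forecaster reasoned that the two fluorines would pull some electron density away from N1 through the benzylic carbon. It concluded that partner A would be a somewhat weaker nucleophile. The forecaster judged that C5 would be open to attack and that bromide would be a good leaving group. It weighed these against each other to arrive at a figure for the barrier. The forecaster pictured C5 between the incoming nitrogen and the departing bromine. It expected C5-Br4 to be clearly stretched at the top of the path and N1-C5 to be still long. The forecaster argued that separating charge would be costly even in a polar medium. It concluded that the transition state should be central.

Now to the calculation. What follows is electronic energy at PBE0-D3(BJ)/def2-TZVP on geometries from B3LYP-D3(BJ)/ma-def2-SVP (with p functions on hydrogen) in a conductor-like polarizable continuum model of acetonitrile wherever nothing else is named, with each barrier counted from the separated molecules; the geometries were optimised in that medium too. The path runs in one stage. A synthetic chemist starts with the partners as they approach. One pairing sets the HOMO of partner A at -6.0 eV at B3LYP-D3(BJ)/ma-def2-SVP (with p functions on hydrogen) against the LUMO of partner B at -0.6 eV at B3LYP-D3(BJ)/ma-def2-SVP (with p functions on hydrogen). The reverse pairing sets the HOMO of partner B at -7.8 eV at B3LYP-D3(BJ)/ma-def2-SVP (with p functions on hydrogen) against the LUMO of partner A at -0.9 eV at B3LYP-D3(BJ)/ma-def2-SVP (with p functions on hydrogen). The gap from the HOMO of partner B to the LUMO of partner A at B3LYP-D3(BJ)/ma-def2-SVP (with p functions on hydrogen), 6.9 eV, is larger than the gap from the HOMO of partner A to the LUMO of partner B at B3LYP-D3(BJ)/ma-def2-SVP (with p functions on hydrogen), 5.4 eV.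

How long are the two bonds at the top of the path? The bond to bromine starts with C5-Br4 measuring 1.98 Å at the reactant end of the path. The optimised structure then has C5-Br4 measuring 2.33 Å at the transition state. For the breaking bond, the forecast of 2.45 Å for C5-Br4 is 0.12 Å longer than the calculated value and counts as a hit. The new bond has its end point in N1-C5 measuring 1.50 Å at the product end of the path. Next to that stands N1-C5 measuring 2.23 Å at the transition state. The forecast of 2.10 Å for N1-C5 is 0.13 Å shorter than the calculated value and counts as a hit.

How high is the climb? Between the two sides of the step stands a reaction energy of -22.9 kcal/mol in electronic energy between the separate, relaxed molecules of the two sides at PBE0-D3(BJ)/def2-TZVP//B3LYP-D3(BJ)/ma-def2-SVP (with p functions on hydrogen) in a conductor-like polarizable continuum model of acetonitrile. The climb comes out as a barrier in electronic energy above the separated molecules at PBE0-D3(BJ)/def2-TZVP//B3LYP-D3(BJ)/ma-def2-SVP (with p functions on hydrogen) in a conductor-like polarizable continuum model of acetonitrile that comes to 8.4 kcal/mol. The blind forecast of 21.0 kcal/mol for the barrier in electronic energy above the separated molecules at PBE0-D3(BJ)/def2-TZVP//B3LYP-D3(BJ)/ma-def2-SVP (with p functions on hydrogen) in a conductor-like polarizable continuum model of acetonitrile lies 12.6 kcal/mol over the calculated value.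

That leaves the look of the top of the path. The charges are IAO charges and the bond orders are of Wiberg's kind, in the IAO basis, at B3LYP-D3(BJ)/ma-def2-SVP (with p functions on hydrogen). The leaving atom shows -0.14 e on Br4 at the reactant end of the path and -0.52 e on Br4 at the transition state. The nitrogen shows -0.24 e on N1 at the reactant end of the path and -0.13 e on N1 at the transition state. The methyl carbon shows -0.40 e on C5 at the reactant end of the path and -0.28 e on C5 at the transition state. Counted by molecule, partner A has given up 0.25 e of charge at the transition state, and partner B has taken up 0.25 e of charge at the transition state. The structure carries a bond order of 0.29 for N1-C5 at the transition state and a bond order of 0.60 for C5-Br4. N1-C5 has covered 30% of the way to its product bond order. C5-Br4 has covered 38% of the way to its product bond order. The two forming and breaking bonds have made 34% of their change in bond order on average. As to where the saddle point sits, the blind forecast that the transition state would be central does not hold: the saddle point is early.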